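In the reaction as drawn, `O=[S@@:6](C1CCC1)[O:8][CH2:9][C:3]#[CH:2]>>O=[S@:6](C1CCC1)([CH:2]=[C:3]=[CH2:9])=[O:8]`, S6 carries a cyclobutyl group, a doubly bonded oxygen and the singly bonded O8, and O8 carries the propargyl chain through its methylene carbon C9. As drawn, from left to right, this step is a [2,3] rearrangement of a propargyl sulfinate to an allenyl sulfone. The reactant is a sulfinate ester with S6 bonded to three atoms and drawn with a defined configuration. Its chain runs from C9 to C3 and on to C2, the terminal alkyne carbon, which bears one hydrogen. The product is a sulfone in which S6 is bonded to four atoms: two doubly bonded oxygens, one of them O8, the ring carbon of the cyclobutyl group, and C2. Its chain is an allene, with one hydrogen on C2, none on the central carbon C3, and a methylene end at C9. New on the product side is C2-S6, a carbon-sulfur bond. Gone is C9-O8, the only bond between the chain and O8 in the reactant. C3-C9 is single in the reactant and double in the product. C2-C3 is triple in the reactant and double in the product. O8-S6 is single in the reactant and double in the product. All energies are electronic energies in the gas phase; one set of geometries, optimised at B3LYP-D3(BJ)/def2-SVP, serves both levels; each reaction energy is taken between the reactant and the product, each at its lowest located minimum. This step's reaction energy reads -10.5 kcal/mol at M06-2X/def2-TZVP and -13.4 kcal/mol at ωB97M-V/def2-TZVP: a shift of -2.9 kcal/mol. In this class, with 78 steps counted, the shift has its median at -3.1 kcal/mol; -3.6 kcal/mol to -2.5 kcal/mol holds eight of ten; this step is among those counted and lies inside that span. For a further step in this class, the reaction energy at ωB97M-V/def2-TZVP is estimated as the one at M06-2X/def2-TZVP less 3.1 kcal/mol, allowing 0.6 kcal/mol, as far as that span reaches from the median; what the margin covers is the shift's spread among the counted steps, not the error of either level. On this step: -10.5 kcal/mol less 3.1 kcal/mol gives -13.6 kcal/mol, against -13.4 kcal/mol at ωB97M-V/def2-TZVP, 0.2 kcal/mol away, inside the margin.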